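The bonds to be made in `C[Si](C)(C)[N:8]=[N+:9]=[N-:5].c1cc([C:1]#[CH:6])ccn1>>C[Si](C)(C)[n:8]1[n:9][n:5][cH:6][c:1]1-c1ccncc1` are N8-C1 and N5-C6. The step drawn here, read from left to right, is a 1,3-dipolar cycloaddition of an azide to an alkyne. On the left stand two molecules. The azide `C[Si](C)(C)[N:8]=[N+:9]=[N-:5]` is trimethylsilyl azide: a silicon atom with three methyl groups is bonded to N8, and N8, N9 and N5 form an unbranched chain with a double bond drawn on each side of N9. N9 bears the formal positive charge, and N5, the chain end, bears the formal negative charge. The alkyne `[CH:6]#[C:1]c1ccncc1` is an ethynylpyridine: C1 and C6 share a triple bond, C6 is the terminal carbon and carries one hydrogen, and C1 is bonded to the ring carbon para to the pyridine nitrogen. On the right stands one molecule, `C[Si](C)(C)[n:8]1[n:9][n:5][cH:6][c:1]1-c1ccncc1`, a triazole whose five-membered ring holds three nitrogens and two carbons in the sequence N8, N9, N5, C6, C1. N8-C1 closes the ring at one carbon of the alkyne unit, and N5-C6 closes it at the other. The triple bond between C1 and C6, the double bonds N8-N9 and N9-N5, and both formal charges are gone from the drawing. The silyl group stands on N8 and the pyridine ring on C1, so these two groups occupy neighbouring ring atoms; the hydrogen is on C6, and N9 and N5 carry no substituent. Reaction energies are differences between the separate, relaxed molecules of the two sides; all energies are electronic energies in the gas phase; the two levels differ in how the energy is computed, not in the structures: the geometries are those of B3LYP-D3(BJ)/def2-SVP. This step's reaction energy reads -56.2 kcal/mol at B3LYP/def2-SVP and -65.9 kcal/mol at B3LYP-D3(BJ)/def2-SVP; that is a shift of -9.7 kcal/mol. In this class, with 427 steps counted, the same change of level shifts the reaction energy by -6.7 kcal/mol in the median, by -8.2 kcal/mol to -5.3 kcal/mol in eight of ten; this step is among those counted and lies under that span. For a further step in this class, take 6.7 kcal/mol off its reaction energy at B3LYP/def2-SVP to estimate the one at B3LYP-D3(BJ)/def2-SVP, usually to within 1.5 kcal/mol (how far that span reaches from its median); what the margin covers is the shift's spread among the counted steps, not the error of either level. Applied to this step, the rule turns -56.2 kcal/mol into -62.9 kcal/mol (less 6.7 kcal/mol), against -65.9 kcal/mol at B3LYP-D3(BJ)/def2-SVP, 3.0 kcal/mol away, outside the margin.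

How often such an estimate holds was counted on some computed cases of the class; for further cases it may hold less often.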